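Which bonds change between the labelled atoms in the step `O=C[C@@:8]1(C(F)(F)F)[CH2:5][C:6](=O)[O:2]1>>O=C[C:8](C(F)(F)F)=[CH2:5].O=[C:6]=[O:2]`? On C8 of the reactant `O=C[C@@:8]1(C(F)(F)F)[CH2:5][C:6](=O)[O:2]1` sit a trifluoromethyl group and a formyl group, and C8 is its one stereocentre. C8 is also bonded to C5, a methylene carbon with two hydrogens, and to O2, the ring oxygen. C6, the carbonyl carbon, closes the four-membered ring between C5 and O2 and carries a carbonyl oxygen outside the ring. C8 carries no hydrogen. The step drawn here, read from left to right, is a loss of carbon dioxide from a beta-lactone ([2+2] cycloreversion to an alkene). Two ring bonds break, and they share no atom: C5-C6, between the methylene carbon and the carbonyl carbon, and C8-O2, between the carbon bearing the two groups and the ring oxygen. The C5-C8 bond, single in the reactant, rises to a double bond in `[CH2:5]=[C:8](C=O)C(F)(F)F`, where C5 is the methylene end of the alkene. The O2-C6 bond, also single in the reactant, rises to a double bond in `O=[C:6]=[O:2]`, whose other carbon-oxygen double bond is the carbonyl group of C6 as drawn in the reactant. Barriers are heights above the reactant at its lowest located minimum; no structure was relaxed in a solvent model: each such model acts on the gas-phase geometries as they are; barriers are told in electronic energy, at B3LYP-D3(BJ)/def2-SVP. The barrier of this step is 40.7 kcal/mol in the gas phase, 40.8 kcal/mol in a conductor-like polarizable continuum model of acetonitrile; the shift with the change of medium is +0.1 kcal/mol. Taking the 172 counted steps of the class together, the shifts centre on a median of -4.1 kcal/mol, with eight of ten inside -6.8 kcal/mol to -0.6 kcal/mol; this step belongs to those counted and lies above that span. If a further step of this class is in question, the barrier in the conductor-like model of acetonitrile is estimated as the one in the gas phase less 4.1 kcal/mol; that estimate has a margin of 3.5 kcal/mol, the span's greatest distance from the median; that margin is on the change of medium alone; the margin of this class is larger than half of its median shift (3.5 kcal/mol against 4.1 kcal/mol): in eight of ten counted steps the barrier shifts the same way, by -6.8 kcal/mol at one end and -0.6 kcal/mol at the other. On the present step 40.7 kcal/mol less 4.1 kcal/mol comes out at 36.6 kcal/mol; in the conductor-like model of acetonitrile the calculation finds 40.8 kcal/mol, a distance of 4.2 kcal/mol, outside the margin; the barrier in the gas phase, left as it is, lies 0.1 kcal/mol from the value computed in the conductor-like model of acetonitrile: nearer than the rule's estimate.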